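Read from the drawing, the diene `C/[CH:2]=[CH:4]/[CH:8]=[CH:9]/c1ccccc1` has a methyl group on one terminus, C2, and a phenyl ring on the other, C9, with C4 and C8 as its inner carbons. The aldehyde `FC(F)[CH:7]=[O:1]` has a difluoromethyl group on its carbonyl carbon, C7, beside O1. The two molecules join through the ends of the diene and the carbon-oxygen double bond, closing a ring of six atoms, as drawn here for path 3: `C/[CH:2]=[CH:4]/[CH:8]=[CH:9]/c1ccccc1.FC(F)[CH:7]=[O:1]>>C[C@@H:2]1[CH:4]=[CH:8][C@H:9](c2ccccc2)[C@H:7](C(F)F)[O:1]1`. C7 may bond to either terminus, and O1 then bonds to the other. On paths 3 and 4, C9-C7 and C2-O1 form. On paths 1 and 2, C2-C7 and C9-O1 form, and path 1 leads to `C[C@H:2]1[CH:4]=[CH:8][C@@H:9](c2ccccc2)[O:1][C@H:7]1C(F)F`, where O1 links C7 to C9. In all four products C4-C8 is a double bond, while C2-C4, C8-C9 and C7-O1 have dropped to single bonds. Each connectivity comes in two forms, named by the difluoromethyl group: the transition states of paths 3 and 1 are endo, those of paths 4 and 2 exo.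

The forecaster reasoned that the difluoromethyl group would make C7 strongly electrophilic. It reasoned that the new bond to C7 would run ahead of the carbon-oxygen bond and that positive charge would build on the terminus that O1 had yet to reach. The forecaster argued that a phenyl ring at C9 would delocalize this charge, while only a methyl group would be available at C2. The forecaster thought that the phenyl-bearing end would also carry the smaller frontier coefficient, leaving C2 as the natural partner for C7. Paths 1 and 2 should then lie clearly below paths 3 and 4. Within each regiochemistry, the exo arrangement was expected to lie below the endo one by a smaller gap. The forecaster reasoned that the exo arrangement would turn the difluoromethyl group away from the diene. The expected sequence of barriers would start at path 2 and go on through path 1 and path 4 to path 3.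

The level is ωB97M-V/def2-TZVP//B3LYP-D3(BJ)/def2-SVP in the gas phase, the energies are given in electronic energy and a barrier is counted from the separated molecules, unless something else is named. As for the four barriers, the blind forecast that the barriers would rise in the order path 2, path 1, path 4 and path 3 does not hold: in rising order of the barrier in electronic energy above the separated molecules at ωB97M-V/def2-TZVP//B3LYP-D3(BJ)/def2-SVP in the gas phase: path 3, 17.6 kcal/mol, and path 1, 17.8 kcal/mol, and path 4, 18.1 kcal/mol, about the same; path 2, 19.6 kcal/mol. For the two endo paths, the barrier in electronic energy above the separated molecules at ωB97M-V/def2-TZVP//B3LYP-D3(BJ)/def2-SVP in the gas phase of path 1 and that of path 3 lie 0.2 kcal/mol apart, which counts as about the same. Path 3 and path 1 lie too close to name a winner.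

The saddle points themselves come next, through their two new bonds. The bond orders are of Wiberg's kind, in the IAO basis, at B3LYP-D3(BJ)/def2-SVP. Take the pair of paths that joins C7 to C9. C9-C7 stands at 47% of its change in bond order at the transition state of path 3, and C2-O1 stands at 37% of its change in bond order. The transition state of path 3 is central. The exo member of this pair has its own values: C9-C7 stands at 43% of its change in bond order at the transition state of path 4, and C2-O1 stands at 37% of its change in bond order. The transition state of path 4 is central.

The pair that joins C7 to C2 involves the other two bonds. C2-C7 stands at 51% of its change in bond order at the transition state of path 1, and C9-O1 stands at 28% of its change in bond order. At the transition state of path 1, C2-C7 is further along than C9-O1, and the transition state of path 1 is early. Its exo member reads in the same terms: C2-C7 stands at 49% of its change in bond order at the transition state of path 2, and C9-O1 stands at 31% of its change in bond order. At the transition state of path 2, C9-O1 is less advanced than C2-C7, and the transition state of path 2 is central.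

All four saddle points can also be set side by side through a single measure of how evenly their two new bonds advance. In rising order of the synchronicity at the transition state: path 1, 0.70; path 2, 0.77; path 3, 0.88, and path 4, 0.92, about the same.

The last question concerns the four products, each measured against the same two starting molecules. In rising order of the reaction energy in electronic energy between the separate, relaxed molecules of the two sides at ωB97M-V/def2-TZVP//B3LYP-D3(BJ)/def2-SVP in the gas phase: path 3, -32.9 kcal/mol; path 2, -30.2 kcal/mol, and path 4, -30.2 kcal/mol, and path 1, -30.1 kcal/mol, about the same.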